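The case pairs two small partners, `[NH2+:5]=[CH-:8]` and `C=CN[CH:6]=[CH2:2]`, and gives a single product, `[H]/[N:5]=[CH:8]/[CH:6](NC=C)[CH3:2]`. As drawn, the first partner holds a carbon, C8, with a formal negative charge, joined by a double bond to a nitrogen, N5, with a formal positive charge; N5 bears two hydrogens, and H5 is one of them. The second partner is an amine whose nitrogen carries one hydrogen and two vinyl groups. Only one vinyl group takes part. Its inner carbon, C6, is attached directly to the amine nitrogen, and its outer carbon, C2, is a terminal methylene end.

A reading of the product against the reactants names the changes. C6-C8 forms, which links the two partners through carbon. C2-H5 forms, which turns the methylene end into a methyl group. N5-H5 breaks, which leaves N5 with one hydrogen and a double bond to C8. C6-C2 drops to a single bond. The second vinyl group and the amine hydrogen appear unchanged on both sides of the equation.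

The drawings leave several questions open. Does the path run in one stage or in several? Where on it does the transition state lie, and how high? How far has each of the three bonds come at that point?

Two conventions are needed for what comes next: bond orders are Wiberg bond orders in the IAO basis and charges are IAO charges, and barriers are counted from the complex of the two partners; unless something else is named they are given in electronic energy, in the gas phase, at B3LYP-D3(BJ)/def2-SVP.

On the shape of the path, the calculation finds that the path has a single stage. The walk along it can begin on the reactant side, where the things to look at are the gap between the two carbons and the position of H5 between N5 and C2: at 25% of the stretch of the path in which the bonds change the electronic energy at B3LYP-D3(BJ)/def2-SVP in the gas phase is 9.7 kcal/mol above the complex of the two partners, with C6-C8 at 2.45 Å (bond order 0.15), C2-H5 at 1.83 Å (0.11), N5-H5 at 1.06 Å (0.77).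

The next matter is the location of the saddle point. In the computed profile, the transition state lies at 43% of the stretch of the path in which the bonds change, and judged by how far the bond changes have come, the transition state is early. Its height is a barrier in electronic energy above the complex of the two partners at B3LYP-D3(BJ)/def2-SVP in the gas phase that comes to 14.8 kcal/mol. A single-point refinement on the same geometry yields a barrier in electronic energy above the complex of the two partners at ωB97M-V/def2-TZVP//B3LYP-D3(BJ)/def2-SVP in the gas phase that comes to 19.9 kcal/mol.

How do the bond changes stand relative to each other there? For the two new bonds, C6-C8 and C2-H5 are about equally far along at the transition state. For the two bonds to the migrating hydrogen, at the transition state, N5-H5 and C2-H5 are about equally far along. The midpoints of the individual changes are also located: N5-H5 is half changed at 46% of the stretch of the path in which the bonds change, C2-H5 is half changed at 47% of that stretch, and C6-C8 is half changed at 51% of that stretch.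

What remains is the product side of the path, where the same three contacts are worth inspecting once again, along with the energy relative to the starting complex: at 75% of the stretch of the path in which the bonds change the electronic energy at B3LYP-D3(BJ)/def2-SVP in the gas phase is 16.1 kcal/mol below the complex of the two partners, with C6-C8 at 2.00 Å (bond order 0.74), C2-H5 at 1.10 Å (0.86), N5-H5 at 1.83 Å (0.08).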